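`CC(=O)[CH:2]=[N+:7]=[N-:5].CCOC(=O)C[C:3]#[CH:6]`

Let us start at the board with the ring of five atoms in which the bonds change: C2, N7 and N5 on one partner, C3 and C6 on the other. We write the whole reaction out, with those labels on it: `CC(=O)[CH:2]=[N+:7]=[N-:5].CCOC(=O)C[C:3]#[CH:6]>>CCOC(=O)C[C:3]1=[CH:6][C@@H:2](C(C)=O)[N:7]=[N:5]1`.

The step drawn here, read from left to right, is a 1,3-dipolar cycloaddition of a diazo compound to an alkyne.

We take the left-hand side one partner at a time. C2 carries one hydrogen and an acetyl group, and it is doubly bonded to N7. N7 is doubly bonded in turn to N5, the terminal nitrogen of the chain. In the other partner, C3 and C6 are joined by a triple bond. C6 carries a hydrogen, and C3 carries a methylene group that leads on to the ethyl ester.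

Now the right-hand side. Two new bonds are drawn there: C2-C6 forms, and N5-C3 forms. That closes the ring, and the ester arm stays on C3 while the acetyl group stays on C2. C2-N7 drops to a single bond, and C6-C3 is drawn as a double bond inside the ring.

With the drawing on the board, we walk along the path from the reactant end, and we need our conventions for that. Unless we say otherwise, unless the sentence names something else, read every energy as electronic energy at B3LYP-D3(BJ)/def2-SVP in the gas phase and every barrier as measured from the complex of the two partners. As for the other quantity we will quote, the bond orders are of Wiberg's kind, in the IAO basis.

Let us keep our eyes on C2 and C6, and on N5 and C3, the atoms of the two new bonds. 4% into the stretch of the path in which the bonds change, the electronic energy at B3LYP-D3(BJ)/def2-SVP in the gas phase stands at 12.0 kcal/mol above the complex of the two partners; C2-C6 is 2.52 Å long (bond order 0.07), N5-C3 is 2.55 Å long (0.06).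

Where does the transition state lie? The transition state lies at 33% of the stretch of the path in which the bonds change.

How high does it stand? For this step we have a barrier that comes to 20.4 kcal/mol above the complex of the two partners, in electronic energy at B3LYP-D3(BJ)/def2-SVP in the gas phase. Right beside it we put a barrier that comes to 22.4 kcal/mol above the complex of the two partners, in electronic energy at ωB97M-V/def2-TZVP//B3LYP-D3(BJ)/def2-SVP in the gas phase.

In the optimised saddle point the carbonyl group on C2 is s-trans, with its oxygen on the side of its bond to C2 away from the double bond C2-N7.

How far have the two forming bonds come at that saddle point? At the transition state the two forming bonds stand, on average, at 28% of their change in bond order; under 40% counts as early and over 60% as late, so it is early; the per cent of the stretch measures something else, the place on the way.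

The path runs in one stage.

We go on to the product side of the saddle point and return to C2-C6 and N5-C3. 75% into the stretch of the path in which the bonds change, the electronic energy at B3LYP-D3(BJ)/def2-SVP in the gas phase stands at 10.5 kcal/mol below the complex of the two partners; C2-C6 is 1.69 Å long (bond order 0.88), N5-C3 is 1.85 Å long (0.77).

The point at 75% of that stretch is not the path's end: its energy stands 30.2 kcal/mol above the minimum at the product end of the path. The step has a reaction energy that comes to -40.7 kcal/mol between the minima at the two ends of the path, in electronic energy at B3LYP-D3(BJ)/def2-SVP in the gas phase.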